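`C[C:2](=[O:3])[N:4](c1cccc([N+](=O)[O-])c1)[SiH3:5]`

One bond has to form, Si5-O3, and one has to break, Si5-N4. The reaction, with its reacting atoms labelled, is `C[C:2](=[O:3])[N:4](c1cccc([N+](=O)[O-])c1)[SiH3:5]>>C/[C:2]([O:3][SiH3:5])=[N:4]\c1cccc([N+](=O)[O-])c1`. The step drawn here, read from left to right, is a 1,3-shift of a silyl group from nitrogen to oxygen.

Read the left side atom by atom. N4 carries three groups: the silyl group through Si5, the nitrophenyl ring, and the acetyl carbon C2. C2 in turn bears a methyl group and is doubly bonded to O3. The nitro group stands on the ring in the meta position to N4. On the right side Si5 is bonded to O3, and N4 has kept its ring and C2. The methyl group and the nitrophenyl ring are drawn unchanged on both sides. The drawing also moves a double bond: N4-C2 rises to a double bond and C2-O3 drops to a single bond. Si5 therefore passes from one end of the three-atom chain N4, C2, O3 to the other end.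

To follow the silicon along the path, two conventions are needed. Energies are given in electronic energy at B3LYP-D3(BJ)/def2-SVP in the gas phase, unless something else is named, and a barrier is counted from the minimum at the reactant end of the path. Bond orders are Wiberg bond orders in the IAO basis.

The distances to read are those from Si5 to N4 and from Si5 to O3. At 1% of the stretch of the path in which the bonds change the electronic energy at B3LYP-D3(BJ)/def2-SVP in the gas phase is 1.8 kcal/mol above the minimum at the reactant end of the path, with Si5-O3 at 2.46 Å (bond order 0.11), Si5-N4 at 1.83 Å (0.75).

Where does the transition state lie? The transition state comes at 43% of the stretch of the path in which the bonds change.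

How far have Si5-O3 and Si5-N4 changed in bond order at that point? The two forming and breaking bonds have made 52% of their change in bond order at the transition state, on average: by that measure (under 40% early, over 60% late) it is central; where it lies on the way, in per cent of the stretch, is another measure. Along the path the bonds change in one stage.

How high does the transition state stand above the reactant? The climb comes out as a barrier of 11.5 kcal/mol in electronic energy above the minimum at the reactant end of the path at B3LYP-D3(BJ)/def2-SVP in the gas phase. Beside it stands a barrier of 10.2 kcal/mol in electronic energy above the minimum at the reactant end of the path at ωB97M-V/def2-TZVP//B3LYP-D3(BJ)/def2-SVP in the gas phase.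

Beyond the transition state the atoms to look at are again Si5, N4 and O3, with the same two distances. At 98% of the stretch of the path in which the bonds change the electronic energy at B3LYP-D3(BJ)/def2-SVP in the gas phase is 3.2 kcal/mol above the minimum at the reactant end of the path, with Si5-O3 at 1.74 Å (bond order 0.69), Si5-N4 at 2.57 Å (0.12). The step as a whole comes with a reaction energy of 1.4 kcal/mol in electronic energy between the minima at the two ends of the path at B3LYP-D3(BJ)/def2-SVP in the gas phase.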